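Take the bonds that have to be made and broken, and find them by their atom labels in the reaction as drawn: `Clc1ccccc1[C:9](/[CH:4]=[CH:6]\[CH:3]=[CH2:1])=[O:8]>>Clc1ccccc1[C:9]1=[CH:4][CH:6]=[CH:3][CH2:1][O:8]1`. As drawn, from left to right, this step is a 6 pi electrocyclic ring closure. Which bond is new on the product side? C1-O8 forms, and it is the one new bond in the drawing; no pair of atoms bonded on the left comes apart. What stands on the left? You have an open-chain ketone: C9 is the carbonyl carbon, double-bonded to O8, and the chain runs from it through C4, C6 and C3 to C1. C4-C6 and C1-C3 are drawn as double bonds, and C9 and C3 stand cis across C4-C6. What stands on the right? Closing C1-O8 makes a ring of six atoms, with O8 as its one oxygen. C1-C3 drops to a single bond, C6-C4 drops to a single bond, and C9-O8 drops to a single bond. C3-C6 rises to a double bond, and C4-C9 rises to a double bond. What sits at these atoms? C1 is a methylene end with two hydrogens, and C3, C6 and C4 carry one hydrogen each. C9 carries a phenyl ring with chlorine on the ring carbon next to the point of attachment. The energies are electronic, in the gas phase; by reaction energy is meant the difference between the reactant and the product, each at its lowest located minimum; one set of geometries, optimised at B3LYP-D3(BJ)/def2-SVP, serves both levels. At B3LYP-D3(BJ)/def2-SVP this step's reaction energy is -0.5 kcal/mol; at B3LYP-D3(BJ)/def2-TZVP it is 2.0 kcal/mol; the shift is +2.5 kcal/mol; so the reaction energy changes sign with the level. In this class, with 178 steps counted, the same change of level shifts the reaction energy by +2.9 kcal/mol in the median, by +2.0 kcal/mol to +3.5 kcal/mol in eight of ten; this step, one of those counted, lies inside that span. For a further step in this class, its reaction energy at B3LYP-D3(BJ)/def2-SVP plus 2.9 kcal/mol stands for the one at B3LYP-D3(BJ)/def2-TZVP, give or take 0.9 kcal/mol, as far as that span reaches from the median; such a margin covers the move from one level to the other and says nothing of the error left at the second. Worked on this step, -0.5 kcal/mol plus 2.9 kcal/mol makes 2.4 kcal/mol, where B3LYP-D3(BJ)/def2-TZVP gives 2.0 kcal/mol; the difference, 0.4 kcal/mol, is inside the margin. For steps of this kind the more reliable ωB97M-V/def2-TZVP puts the reaction energy about 5 kcal/mol lower than B3LYP-D3(BJ)/def2-TZVP does, which would make it about -3 kcal/mol for this step. In electronic energy the step is therefore downhill, not uphill.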